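`C[N:7](N)[C:1](C)(C)[NH:5][CH3:9]`

Both reactants carry the same skeleton: a quaternary carbon C1 with two methyl groups and two nitrogen atoms, N5 and N7. N5 bears one hydrogen and the methyl carbon C9; N7 bears one methyl group and one further group, and only that group varies. It is an amino group in `CNC(C)(C)N(C)N` and a methyl group in `CNC(C)(C)N(C)C`. The varied group therefore sits directly on a reacting atom, the nitrogen that takes up one bond and gives up another. As drawn in `C[N:7](N)[C:1](C)(C)[NH:5][CH3:9]>>C[C:1](C)=[NH:5].C[N:7](N)[CH3:9]`, C9-N7 forms, C9-N5 breaks, N7-C1 breaks, and C1-N5 rises to a double bond; the four reacting atoms make up a four-membered ring at the saddle point.

From the structures alone, the forecaster reasoned that N7 would carry partial positive charge at the saddle point. The forecaster argued that the lone pair of a neighbouring amino nitrogen should support such a centre better than a methyl group could, which is probably mistaken, as an ammonium-like nitrogen has no empty orbital to accept that lone pair. It also reasoned that the amino group would take up less room around N7 when C9 comes close. The forecaster thought that the inductive pull of the second nitrogen would count for less than the supposed lone-pair assistance. The amino member was thus expected to have the lower barrier.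

For the energies, barriers are counted from the reactant as the data set optimised it on its own; unless something else is named they are given in electronic energy, in the gas phase, at B3LYP-D3/TZVP. The energies are the RGD1 data set's own, at B3LYP-D3/TZVP; the set assigned each saddle point to its reaction with a trained classifier and reports no path followed from any of them at a DFT level; bond orders and charges are ours, at B3LYP-D3(BJ)/def2-SVP on the data set's geometries. On the two barriers: the blind forecast that the amino member would have the lower barrier does not hold: the barrier in electronic energy at B3LYP-D3/TZVP in the gas phase (above the reactant as the data set optimised it on its own) for the methyl member, 81.2 kcal/mol, and that for the amino member, 81.0 kcal/mol, are about the same. Set side by side, the barrier in electronic energy at B3LYP-D3/TZVP in the gas phase (above the reactant as the data set optimised it on its own) of the amino member and that of the methyl member lie 0.2 kcal/mol apart, which counts as about the same.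

The varied group stands on N7. The bonds to ask about next are those of N7, then the bond that C9 gives up. For this comparison, bond orders are Wiberg bond orders in the IAO basis, at B3LYP-D3(BJ)/def2-SVP on the data set's geometries. In the amino member, C9-N7 at the transition state of the amino member, 2.07 Å, is shorter than C9-N5, 2.25 Å, and C9-N5 at the transition state of the amino member, 2.25 Å, is longer than N7-C1, 1.58 Å. The shares of change add that C9-N5 is further along than N7-C1 at the transition state of the amino member. In the methyl member, C9-N5 at the transition state of the methyl member, 2.27 Å, is longer than C9-N7, 2.05 Å, and N7-C1 at the transition state of the methyl member, 1.56 Å, is shorter than C9-N5, 2.27 Å. Here C9-N7 is further along than N7-C1 at the transition state of the methyl member, and at the transition state of the methyl member, N7-C1 is less advanced than C9-N5. Across the pair, the two members are about the same in the C9-N7 distance, the C9-N5 distance, the N7-C1 distance, the share of its change in bond order that C9-N7 has made, the share of its change in bond order that C9-N5 has made and the share of its change in bond order that N7-C1 has made, all at the transition state. As to position, the transition state is early in both members. On the product side, the imine `CC(C)=N` is common to both members and the amine fragment differs: the reaction energy in electronic energy at B3LYP-D3/TZVP in the gas phase (between the molecules of the two sides, each as the data set optimised it on its own) for the amino member, 8.2 kcal/mol, is higher than that for the methyl member, 5.1 kcal/mol.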